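`c1cc(oc1-c1c2c(sc1)ncn(c2=O)[CH2:1][C@H:6]1[CH2:2][CH2:7][CH2:8][N:5]([C:3]([CH3:9])=O)[CH2:4]1)C`

A furan with a methyl group hangs on a thiophene fused to a pyrimidinone, and a methylene, C1, ties the pyrimidinone nitrogen to C6 of an acetylated piperidine: `c1cc(oc1-c1c2c(sc1)ncn(c2=O)[CH2:1][C@H:6]1[CH2:2][CH2:7][CH2:8][N:5]([C:3]([CH3:9])=O)[CH2:4]1)C`. No bond forms or breaks: this is a piperidine ring passing out of its chair. The moving atoms are the ring itself, C8-C7-C2-C6-C4-N5, with the acetyl group, C3 and C9, riding on N5. Structures and energies rest on OrbMol v2, a neural network potential. In the chair, C1 on C6 is equatorial.

The forecaster began at N5, which shared its lone pair with the acetyl carbonyl, and reasoned that the torsions around that flattened nitrogen cost less to distort than those around a saturated carbon. Starting from the all-carbon ring, the forecaster adjusted both the barrier and the twist-boat energy downward, given fewer eclipsing hydrogens around N5 and a ring already flattened there. C1 hung on C6, not on a carbon next to nitrogen, so the forecaster saw no penalty from the amide, and the acetyl group was taken to stay in the plane of N5 and hardly rotate. The fused heterocyclic arm was judged to stay pseudo-equatorial in the twist-boat, adding only a small penalty through gauche contacts and flagpole-type crowding, while any dispersion gain from folding toward the amide was assumed to cancel against like contacts in the start. The eclipsing along C7-C2 and C2-C6 on the way up, with the substituted carbon adding a small cost, was thought to offset part of the nitrogen relief. On that balance the forecaster committed to a barrier and a twist-boat energy a little under those of the all-carbon ring.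

The potential was built to copy ωB97M-V in def2-TZVPD. The calculation then walked these atoms along the path. The measure is gas-phase electronic energy, from the starting minimum. The path crosses a barrier of 7.2 kcal/mol. The path was followed from a single initial conformer. A chair stands at the start and a twist-boat at the end. The second minimum sits 3.7 kcal/mol above the first. The twist-boat faces a barrier of 3.5 kcal/mol for the way back. The sum of the three bond angles at N5 reads 360° at the top, against about 360° in the chair and about 355° in the twist-boat. At the top the departure from flat about C3-N5 comes to about 0°. For the barrier the forecast came to 10.0 kcal/mol, 2.8 kcal/mol too high. The forecast of 4.6 kcal/mol for the end minus the start lay 0.9 kcal/mol too high. Other ways out of this chair, and the other chair, were not computed.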